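The question is which bonds change in the step `CC(=O)C[S:3][O:1][CH2:8][C:2]#[CH:7]>>CC(=O)C[S@:3]([CH:7]=[C:2]=[CH2:8])=[O:1]`, and how its barrier is to be read. The ring of atoms in which the bonds change is, at the saddle point, a ring of five: S3, O1, C8, C2 and C7, closed by the bond that forms between C7 and S3. The step drawn here, read from left to right, is a [2,3]-sigmatropic rearrangement of a propargylic sulfenate to an allenyl sulfoxide. The reactant is an open chain with a divalent sulfur in it. S3 carries two single bonds: one to O1, and one to an unlabelled methylene carbon, which carries the ketone carbonyl, and that in turn a methyl group. O1 is bonded to C8, a methylene carbon, and C8 to C2, the inner carbon of a terminal alkyne. C7 is the outer alkyne carbon; it bears one hydrogen and is joined to C2 by a triple bond. Five bonds change. Of these, C7-S3 forms and C8-O1 breaks. The other three remain bonds of a new order as drawn: C2-C8 rises to a double bond, O1-S3 rises to a double bond, and C7-C2 drops from a triple to a double bond. The product is a sulfoxide with an allene on sulfur. S3 now bears O1 as its doubly bonded oxygen, the methylene carbon of the ketone chain and C7, and it is drawn with a defined configuration. In the allene, C7 bears S3 and one hydrogen, C2 bears no hydrogen, and C8 is a terminal methylene. The ketone carbonyl and its methyl group stand outside the reacting atoms and are drawn alike on both sides. Both barriers count from the reactant at its lowest located minimum, at B3LYP-D3(BJ)/def2-SVP in the gas phase, with geometries and harmonic frequencies of that level; in this class one molecule passes through the saddle point. Added here is the change in zero-point energy, the energy that a molecule's vibrations keep even at absolute zero. In electronic energy 22.6 kcal/mol, with zero-point energy 21.0 kcal/mol: this reaction's correction comes to -1.6 kcal/mol. Over 66 counted reactions of the class: a median of -1.5 kcal/mol, -1.8 kcal/mol to -1.3 kcal/mol for four in five. Among these reactions a correction of -1.5 kcal/mol brought the electronic barrier to the one with zero-point energy, within a margin of 0.3 kcal/mol, in at least four cases in five. Here: 21.1 kcal/mol with the median correction, 21.0 kcal/mol by the calculation: 0.1 kcal/mol apart, inside the margin.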